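`CS[C:2](=[S:5])[O:7][CH2:4][CH2:1]c1ccc(Br)cc1>>CS[C:2]([SH:5])=[O:7].Brc1ccc([CH:1]=[CH2:4])cc1`

`CS[C:2](=[S:5])[O:7][CH2:4][CH2:1]CC#N>>CS[C:2]([SH:5])=[O:7].N#CC[CH:1]=[CH2:4]`

Each of the two reactions drawn here, read from left to right, is a Chugaev elimination.

The single change between the two structures is the group on C1: a 4-bromophenyl group in the 4-bromophenyl member, a cyanomethyl group in the cyanomethyl member. C1 is itself a reacting atom, and the group is bonded directly to it. In the 4-bromophenyl member a ring carbon is bonded to C1, and the bromine stands on the ring carbon opposite it. In the cyanomethyl member a methylene carbon is bonded to C1 and carries the cyano group. Each reactant is a xanthate ester: C2 carries a methylsulfanyl group, a double bond to S5 and a single bond to O7, and O7 is joined to the methylene carbon C4, which is bonded to C1. In both reactions the H1-S5 bond forms, the H1-C1 bond breaks and the C4-O7 bond breaks. C1-C4 rises to a double bond, O7-C2 rises to a double bond, and C2-S5 drops to a single bond. H1, C1, C4, O7, C2 and S5 make up the ring of six atoms at the transition state. One product is common to both members: C2 now bears O7, the methylsulfanyl group and S5, which carries the former H1. The other product is an alkene of C1 and C4 that keeps the member's group on C1.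

No structure is optimised anew for the other kind of energy: geometries and harmonic frequencies are those of B3LYP-D3(BJ)/def2-SVP; either member's barrier starts from the reactant at its lowest located minimum; no lower barrier is named where the two lie within 1.0 kcal/mol; the level and the medium stay the same throughout: B3LYP-D3(BJ)/def2-SVP, in the gas phase; the free energies are for 298.15 K, each molecule taken as an ideal gas at 1 atm.

In electronic energy, the 4-bromophenyl member has a barrier of 37.7 kcal/mol and the cyanomethyl member one of 41.0 kcal/mol; between the two lies a gap of 3.3 kcal/mol, the 4-bromophenyl member being the lower.

In free energy one finds a barrier of 32.8 kcal/mol for the 4-bromophenyl member and of 35.1 kcal/mol for the cyanomethyl member; the 4-bromophenyl member's is the lower by 2.3 kcal/mol.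

The 4-bromophenyl member's barrier moves by -4.9 kcal/mol from electronic energy to free energy, the cyanomethyl member's by -5.9 kcal/mol: the gap (the cyanomethyl member's barrier less the 4-bromophenyl member's) goes from +3.3 kcal/mol to +2.3 kcal/mol and so moves by 1.0 kcal/mol.

Among 117 counted pairs that 137 reactions of the class form, the median size of a barrier's move is 5.1 kcal/mol, that of a gap's move 0.7 kcal/mol; 1.3 kcal/mol or less is the move of eight gaps in ten; 85 of the pairs have a gap that is called in electronic energy: in free energy the order is kept in 71 of these, turned round in none and too close to call in 14; the count takes in this pair too.

As for a further pair of this class, take the gap in electronic energy as the estimate of the gap in free energy, usually to within 1.3 kcal/mol; a barrier by itself moves by 5.1 kcal/mol in the median, at least twice as far as a gap (0.7 kcal/mol); these numbers are on the change of the kind of energy alone, not on how true the harmonic treatment is.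

This pair's gap moves by 1.0 kcal/mol, within the allowance of 1.3 kcal/mol; the pair's order holds: the 4-bromophenyl member has the lower barrier in electronic energy and in free energy.

How often such an estimate holds was counted on some computed cases of the class; for further cases it may hold less often.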